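Bonds to make and break in `F[C:8]1=[CH:3][CH:1]=[CH:2][C@H:4]1[SiH3:7]>>F[C:8]1=[CH:4][C@H:2]([SiH3:7])[CH:1]=[CH:3]1`: Si7-C2 has to form and Si7-C4 has to break. That is one bond made and one broken, both at the same silicon atom, and everything else is a reshuffling of ring bond orders. No hydrogen moves, and the fluorine stays on C8 on both sides of the arrow.

The reactant has a five-membered ring of carbon atoms. Walking round it from the fluorine: C8 is double-bonded to C3, C3 is single-bonded to C1, C1 is double-bonded to C2, C2 is single-bonded to C4, and C4 closes the ring with a single bond back to C8. C4 is the one saturated ring carbon, holding a hydrogen and the silyl group. Its two ring neighbours are C8 and C2, and the silyl group ends up on C2, so silicon travels to an adjacent carbon and the ring stays intact. In the product C2 is the saturated ring carbon, with a hydrogen and the silyl group on it.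

The double bonds have to be redrawn to go with that. C4-C8 rises to a double bond and C1-C3 rises to a double bond, while C2-C1 drops to a single bond and C3-C8 drops to a single bond. Four of the five ring bonds change as drawn; the one that stays single joins the two carbons between which the silyl group travels. Note for later: the diene runs C8, C3, C1, C2 in the reactant, with the fluorine on its end carbon, and C4, C8, C3, C1 in the product, with the fluorine on an inner carbon. So the two sides are different compounds.

How high is the barrier for this hop of the silyl group between neighbouring carbons?

No structure was relaxed in a solvent: each number there rests on single points at the gas-phase geometries and is set against the gas phase; energies are electronic, at B3LYP-D3(BJ)/def2-SVP, the barrier counted from the minimum at the reactant end of the path; 0.5 kcal/mol or less counts as about the same. The calculation gives this silyl hop a barrier of 15.1 kcal/mol in the gas phase. In the conductor-like model acetonitrile lowers the barrier by 0.4 kcal/mol and toluene lowers it by 0.2 kcal/mol: both count as about the same as in the gas phase. In SMD acetonitrile lowers the barrier by 0.4 kcal/mol and toluene lowers it by 0.2 kcal/mol: both count as about the same as in the gas phase. For each solvent the two continuum models, the conductor-like one and SMD, give barriers within 0.5 kcal/mol of each other. By charge is meant the IAO charge. The labelled atoms are the silicon Si7 and the ring carbons C1, C2, C3, C4 and C8, and at them Si7-C2 forms, Si7-C4 breaks, C4-C8 and C1-C3 rise to double bonds, and C2-C1 and C3-C8 drop to single bonds. The labelled atoms bear about as much charge, whatever its sign, at the transition state as at the reactant end of the path. Of every 100 steps computed alike whose labelled atoms bear about as much charge, signs aside, at the transition state, acetonitrile in the conductor-like model lowers the barrier in 51, leaves it about the same in 33 and raises it in 16: this step is one of the 33 with about the same barrier; in SMD acetonitrile leaves this step's barrier about the same.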